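The structure under discussion is `[H]/N=C(\Nc1ccc(C)cc1)N[C:2]1([C:4]([N:1]2[CH2:3]COC[CH2:6]2)=[O:5])CCCCC1`. Starting at the methyl group, the eye passes to a benzene ring, whose opposite ring position carries an amine nitrogen. That nitrogen joins the central carbon of a guanidine unit, which also holds an imine nitrogen with its hydrogen and a second amine nitrogen leading to C2. C2 belongs to a cyclohexane ring and is fully substituted, and its remaining bond reaches the carbonyl carbon C4, which carries O5. C4 is bonded to N1, the nitrogen of a morpholine ring flanked by the methylene carbons C3 and C6. The moving part is C4-N1. No bond forms or breaks: this is a rotation about the carbon-nitrogen bond of a tertiary amide. This single motion is the subject of the discussion, and the atoms beyond the amide unit are carried along with it. The origin of both geometries and energies is OrbMol v2, which is a neural network potential.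

The forecaster began from the nitrogen feeding its electrons into the carbonyl, an overlap that the rotation would break at a saddle where N1 pyramidalised and its lone pair came to lie roughly in the carbonyl plane. An unhindered tertiary amide served as the reference, and three features were then weighed against it. The ring oxygen drew electron density away from N1 and made it a slightly poorer donor. More important, the fully substituted C2 pressed against whichever ring methylene sat opposite O5, which would strain the starting form more than the saddle, where the crowding was relieved. The guanidine hydrogen could bond to O5 at the start and slightly raise the barrier, yet it might also reach the pyramidal nitrogen at the saddle and offset that effect. With C3 and C6 as symmetric ring positions, the profile was judged almost symmetric. The forecast therefore settled on a barrier somewhat below the reference and an axis stretched at the saddle to a single-bond length between a carbonyl carbon and a pyramidal nitrogen, with crowding adding a little.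

Gas-phase electronic energy is meant, measured from the starting form, except where stated. The rotation demands a climb of 10.7 kcal/mol in electronic energy to the saddle point. The barrier comes from one starting conformer. The thermal treatment gives 9.5 kcal/mol as the free energy of activation at 298 K (Grimme's treatment of low modes). For the barrier in electronic energy the forecast stood at 12.5 kcal/mol, 1.8 kcal/mol too high. The potential approximates ωB97M-V with def2-TZVPD. The profile also holds 11.7 kcal/mol in electronic energy for the reverse step. The end lies 1.0 kcal/mol below the start in electronic energy. In free energy at 298 K, the end minus the start is -1.2 kcal/mol.

The geometry begins with the groups on N1. The side of O5 is held by C6 in the first minimum and by C3 in the second minimum. The drawing makes C6 and C3 equivalent: the two ends differ only in how the rest is folded. The torsion O5-C4-N1-C3 moves from about 165° through 46° at the saddle to about -15°. In the first minimum the torsion O5-C4-N1-C6 is about -10°, at the transition state -74°, in the second minimum about -175°. At the saddle point both groups on N1 lean toward O5, one on each face of the carbonyl plane. Just one of the two ways over the top was calculated. The sum of the three bond angles at N1 goes from 360° in the first minimum to about 330° at the saddle point and to 358° in the second minimum. C4-O5 moves from 1.22 Å through 1.20 Å at the transition state to 1.22 Å. C4-C2 goes from 1.55 Å through 1.54 Å at the saddle to 1.55 Å. In the first minimum C4-N1 is 1.37 Å, at the transition state 1.45 Å, in the second minimum 1.37 Å. For the axis at the saddle point the guess, 1.45 Å, equals what was computed.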